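`C1C[N+:7]([O-:2])=[CH:6]C1.FC(F)[C:4]#[CH:5]`

The ring of atoms in which the bonds change counts five: O2, N7 and C6 from one molecule, C4 and C5 from the other, as drawn in `C1C[N+:7]([O-:2])=[CH:6]C1.FC(F)[C:4]#[CH:5]>>FC(F)[C:4]1=[CH:5][O:2][N:7]2CCC[C@@H:6]21`. As drawn, from left to right, this step is a 1,3-dipolar cycloaddition of a nitrone to an alkyne. On the reactant side stands `[O-:2][N+:7]1=[CH:6]CCC1`, a five-membered ring in which N7 carries a formal positive charge and O2 a formal negative one, while C6 bears one hydrogen and is joined to N7 by a double bond. Beside it stands `[CH:5]#[C:4]C(F)F`, a terminal alkyne: C5 bears the hydrogen and C4 the difluoromethyl group. The product side holds one molecule, `FC(F)[C:4]1=[CH:5][O:2][N:7]2CCC[C@H:6]12`, with two rings that share N7 and C6. Two bonds form, C6-C4 and O2-C5. C6-N7 drops to a single bond, and the formal charges on N7 and O2 are gone. C4-C5, a triple bond in the alkyne, stands as a double bond in the product. The difluoromethyl group sits on C4, the carbon newly bonded to C6, and the hydrogen of the alkyne end sits on C5, the carbon newly bonded to O2. C6 keeps its hydrogen and is a stereocentre in the product, drawn with one configuration. Both reaction energies are taken between the separate, relaxed molecules of the two sides, the reactant side's energy being taken off the product side's; a single level serves throughout, B3LYP-D3(BJ)/def2-SVP in the gas phase, for geometries and harmonic frequencies too; throughout this class two molecules become one. This step has an electronic reaction energy of -57.0 kcal/mol; with zero-point energy it stands at -52.8 kcal/mol: a correction of +4.2 kcal/mol. Zero-point energy is what vibrations hold even at absolute zero; two molecules end as one, so free motion has turned into further vibrations, and the product side holds more zero-point energy. Across all classes, over 22,029 computed steps in which two molecules become one (none larger than 28 non-hydrogen atoms), the middle one of the corrections is +4.5 kcal/mol; four in five stay between +3.4 kcal/mol and +5.6 kcal/mol; where no class is known, add 4.5 kcal/mol to the electronic reaction energy and keep a margin of 1.1 kcal/mol. That margin comes from the classes counted, most of them cycloadditions, and holds less often outside them. Within the class, over 424 counted steps, the correction has its median at +3.9 kcal/mol; +3.3 kcal/mol to +4.3 kcal/mol holds four of five; the step told here stands inside that range. For a further step of the class: add 3.9 kcal/mol to its electronic reaction energy to obtain the one with zero-point energy; margin 0.6 kcal/mol (how far that range reaches from its median); both margins are on the correction between the two kinds of energy, neither on the level's own error. Worked on this step, the rule by the count of molecules gives -52.5 kcal/mol; computed: -52.8 kcal/mol; 0.3 kcal/mol apart, inside the count's margin of 1.1 kcal/mol. The class's rule yields -57.0 kcal/mol plus 3.9 kcal/mol, that is -53.1 kcal/mol, and leaves 0.3 kcal/mol to the computed -52.8 kcal/mol: inside the class's margin of 0.6 kcal/mol; the two estimates are equally close.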